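The reaction as drawn, `C[N+:7](=[CH2:9])[C-:8](C(F)(F)F)[C:3](C1OCCO1)=[O:2]>>C[N:7]1[CH2:9][O:2][C:3](C2OCCO2)=[C:8]1C(F)(F)F`, carries a methyl group on the cationic nitrogen N7, a trifluoromethyl group on the anionic carbon C8, and a dioxolane ring on the carbonyl carbon C3. As drawn, from left to right, this step is a ring closure of an acyl azomethine ylide to a 4-oxazoline.

In the reactant, N7 is double-bonded to the methylene carbon C9 and single-bonded to C8, which places the formal positive and negative charges on neighbouring atoms. C8 is joined to C3, and C3 is double-bonded to O2. The dioxolane is a five-membered ring with two oxygens, attached to C3 through the carbon that lies between those oxygens. Read along the chain, C9, N7, C8, C3 and O2 form an open sequence of five atoms, with C9 and O2 at its two ends.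

One new single bond links those ends: C9-O2 forms. N7-C9 drops to a single bond, C3-O2 drops to a single bond, and C8-C3 rises to a double bond. The new bond closes a five-membered ring of N7, C9, O2, C3 and C8. In this ring, C9 is a methylene carbon between N7 and O2, and N7 is a neutral nitrogen with three single bonds. C3 now bears O2 as a ring ether oxygen, and C8 bears N7, with the two carbons joined by the ring's double bond. The product carries no formal charges.

Both barriers are electronic energies in the gas phase, counted from the reactant at its lowest located minimum, on geometries from B3LYP-D3(BJ)/def2-SVP. The barrier of this step: 4.5 kcal/mol at M06-2X/def2-TZVP; 1.7 kcal/mol at ωB97M-V/def2-TZVP; the move, -2.8 kcal/mol. In its class 55 steps are computed alike, median move -2.7 kcal/mol; eight of ten moves range from -2.9 kcal/mol to -2.1 kcal/mol: this step lies inside that span. Take the barrier at M06-2X/def2-TZVP of a next step computed alike and add the median of its class; the barrier at ωB97M-V/def2-TZVP should lie within 0.6 kcal/mol of that: eight of ten or more of the steps counted came within the allowance. Left as it stands, this step's 4.5 kcal/mol at M06-2X/def2-TZVP lies 2.8 kcal/mol from its barrier at ωB97M-V/def2-TZVP; counting the median in, the sum is 1.8 kcal/mol, the distance 0.1 kcal/mol: within the allowance. The 55 steps counted include this step.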